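In `C[N:2](O)[CH:1](O)[CH2:5][OH:7]`, C1 carries a hydroxyl group and the nitrogen N2, and N2 itself bears a methyl group and a hydroxyl group. The neighbouring C5 is a methylene carbon that carries the hydroxyl oxygen O7. In `C[N:2](O)[CH2:5][CH:1](O)[OH:7]`, N2 stands on C5, and C1 carries two hydroxyl groups, one of them through O7. The two groups on the two carbons have changed places: C5-N2 and C1-O7 form, while C5-O7 and C1-N2 break, and the reacting atoms make up a ring of four atoms at the transition state.

The forecaster reasoned that the lone pair on N2 would make the nitrogen the better nucleophile. The forecaster thought that the hydroxyl group on C1 would stabilize positive character there as C1-N2 stretched. N2 should therefore lean across toward C5 and begin bonding there while C1-N2 was still partly present. Only after that should O7 let go of C5 and swing over to C1. The forecaster concluded that C5-N2 would change before C5-O7 and that the path would run in two stages. Reactant and product were expected to lie close in energy, so the transition state should sit near the middle of the path. The forecaster inferred the height of the barrier from the four bond changes and the bridged geometry.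

For the path that comes next, unless something else is named, an energy here is an electronic energy at B3LYP-D3(BJ)/def2-SVP in the gas phase, and a barrier is counted from the minimum at the reactant end of the path. Bond orders are Wiberg bond orders in the IAO basis and charges are IAO charges. The atoms to look at are N2 and O7, each between C1 and C5: at 2% of the stretch of the path in which the bonds change the electronic energy at B3LYP-D3(BJ)/def2-SVP in the gas phase is 21.9 kcal/mol above the minimum at the reactant end of the path, with C5-N2 at 2.42 Å (bond order 0.02), C1-O7 at 2.44 Å (0.04), C5-O7 at 1.40 Å (0.98), C1-N2 at 1.78 Å (0.81).

How does C1-N2 stand against the two forming bonds along the path? Along the path C1-N2 changes before C5-N2, and along the path C1-O7 lags behind C1-N2. In terms of the bond at C1, C1-N2 reaches half of its change at 32% of the stretch of the path in which the bonds change, and for the bond at C5, C5-N2 reaches half of its change at 65% of that stretch. For the pair at C5, the blind forecast that C5-N2 would change before C5-O7 along the path stays open: the calculation does not settle it. The forecast that the path would run in two stages does not hold: along the path the bonds change in one stage.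

Where on the path does the transition state stand? The transition state comes at 57% of the stretch of the path in which the bonds change. Around N2, at the transition state, C1-N2 is further along than C5-N2. As to its position along the path, the blind forecast that the transition state would be central holds: judged by how far the bond changes have come at the transition state, 50% on average (under 40% early, over 60% late), the transition state is central; the per cent of the stretch says where it lies on the way, which is another measure.

The climb to this saddle point comes out as a 97.2 kcal/mol barrier in electronic energy above the minimum at the reactant end of the path at ωB97M-V/def2-TZVP//B3LYP-D3(BJ)/def2-SVP in the gas phase. The path's own profile has a 90.2 kcal/mol barrier in electronic energy above the minimum at the reactant end of the path at B3LYP-D3(BJ)/def2-SVP in the gas phase. The blind forecast of 45.0 kcal/mol for the barrier in electronic energy above the minimum at the reactant end of the path at B3LYP-D3(BJ)/def2-SVP in the gas phase lies 45.2 kcal/mol under the calculated value.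

Then C5-N2 and C1-O7 come into view: at 98% of the stretch of the path in which the bonds change the electronic energy at B3LYP-D3(BJ)/def2-SVP in the gas phase is 26.0 kcal/mol above the minimum at the reactant end of the path, with C5-N2 at 1.57 Å (bond order 0.94), C1-O7 at 1.66 Å (0.81), C5-O7 at 2.26 Å (0.03), C1-N2 at 2.59 Å (0.02). The point at 98% of that stretch is not the path's end: its energy stands 26.9 kcal/mol above the minimum at the product end of the path. The step as a whole has a -0.9 kcal/mol reaction energy in electronic energy between the minima at the two ends of the path at B3LYP-D3(BJ)/def2-SVP in the gas phase.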